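The forecaster thought first about the charged ring on the left of the drawing. The step as drawn is `O=[N+]([O-])C1=C[N-][C@@:7](Sc2ccc([N+](=O)[O-])cc2)([F:6])C=C1>>O=[N+]([O-])c1ccc(S[c:7]2ccc([N+](=O)[O-])cn2)cc1.[F-:6]`. The step drawn here, read from left to right, is an elimination step of a nucleophilic aromatic substitution (the halide leaves the sigma complex).

Take the left side first. The six-membered ring holds a nitrogen with a formal negative charge and carries a nitro group. C7, next to that nitrogen, bears both F6 and a sulfur atom, and the sulfur leads on to a second ring with its own nitro group. On the right the first ring is a pyridine ring, the sulfur still sits on C7, and F6 stands alone as fluoride. The one bond that has to break is C7-F6.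

The forecaster reasoned that the nitro group and the ring nitrogen would spread the negative charge and make the left side a genuine minimum. It argued that a carbon-fluorine bond is strong and that fluoride is small and hard. From this it expected that the bond would need a clear stretch before it gave way. On the other side it expected a large driving force, with a neutral product and the charge ending on fluoride in a polar medium. The forecaster concluded that the barrier should be low but real. The forecaster reasoned that a strongly downhill step should have an early transition state. It also expected the carbon-fluorine bond to be well stretched by that point.

Now the calculation. Start with the bond that has to go. The optimised structures have a C7-F6 distance of 1.43 Å at the reactant end of the path and a C7-F6 distance of 1.78 Å at the transition state. The forecast of 1.92 Å for C7-F6 came out 0.14 Å too long, which counts as a hit.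

Next come the electrons on the two atoms of that bond. By bond order is meant the Wiberg bond order in the IAO basis, by charge the IAO charge, at B3LYP-D3(BJ)/ma-def2-SVP (with p functions on hydrogen). C7 shows a charge of 0.32 e on C7 at the reactant end of the path and a charge of 0.21 e on C7 at the transition state. F6 shows a charge of -0.37 e on F6 at the reactant end of the path and a charge of -0.62 e on F6 at the transition state. For the bond itself, the calculation has a bond order of 0.39 for C7-F6. C7-F6 stands at 49% of its change in bond order. As to where the transition state sits on the path, the blind forecast that the transition state would be early does not hold: the transition state is central.

On to the energies. Energies are given in electronic energy with zero-point energy at ωB97M-V/def2-TZVP//B3LYP-D3(BJ)/ma-def2-SVP (with p functions on hydrogen) in a conductor-like polarizable continuum model of dimethyl sulfoxide and a barrier is counted from the minimum at the reactant end of the path, unless something else is named; the geometries were optimised in that medium too. Over the whole step the calculation comes to a reaction energy of -4.9 kcal/mol between the minima at the two ends of the path, in electronic energy with zero-point energy at ωB97M-V/def2-TZVP//B3LYP-D3(BJ)/ma-def2-SVP (with p functions on hydrogen) in a conductor-like polarizable continuum model of dimethyl sulfoxide. The next question for anyone planning this step is the climb to the transition state. Here the computed answer is a 3.7 kcal/mol barrier above the minimum at the reactant end of the path, in electronic energy with zero-point energy at ωB97M-V/def2-TZVP//B3LYP-D3(BJ)/ma-def2-SVP (with p functions on hydrogen) in a conductor-like polarizable continuum model of dimethyl sulfoxide. The blind forecast of 9.0 kcal/mol for the barrier in electronic energy with zero-point energy above the minimum at the reactant end of the path at ωB97M-V/def2-TZVP//B3LYP-D3(BJ)/ma-def2-SVP (with p functions on hydrogen) in a conductor-like polarizable continuum model of dimethyl sulfoxide came out 5.3 kcal/mol too high.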